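How high is the barrier of this step, and what margin do I keep on a further step?

Start with the two molecules and what sits at their reacting atoms. In `COC(=O)[c:7]1c(=O)o[cH:2][cH:1][cH:8]1` the six-membered ring holds one oxygen atom and a lactone carbonyl carbon. C7 stands next to that carbonyl carbon and carries a methyl ester group; C2 stands next to the ring oxygen and carries one hydrogen. C8 and C1 link these two atoms, each with one hydrogen of its own. In `C/[CH:5]=[CH:4]/C=O` the double bond joins C4 and C5, with its two substituents drawn trans: C4 carries the aldehyde group and one hydrogen, C5 the methyl group and one hydrogen. The whole reaction as drawn is `COC(=O)[c:7]1c(=O)o[cH:2][cH:1][cH:8]1.C/[CH:5]=[CH:4]/C=O>>COC(=O)[C@@:7]12C(=O)O[C@@H:2]([CH:1]=[CH:8]1)[C@H:5](C)[C@H:4]2C=O`.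

The step drawn here, read from left to right, is a Diels-Alder reaction of a 2-pyrone with an alkene.

Two bonds form between the molecules: C7-C4 and C2-C5. C4-C5 drops to a single bond. In the lactone ring, C7-C8 and C1-C2 drop to single bonds, and C8-C1 rises to a double bond.

The product has a new ring of six carbons, made up of C7, C8, C1, C2, C5 and C4, and the lactone carbonyl carbon and oxygen now bridge C7 and C2. C7 is bonded to four carbon atoms, and C2 to C1, C5, the oxygen and its hydrogen. Each of C7, C2, C5 and C4 is drawn as a stereocentre.

The two barriers are taken from the separated molecules; one level serves throughout, B3LYP-D3(BJ)/def2-SVP, for geometries and harmonic frequencies too; free energies are for ideal gases at 1 atm each, 298.15 K; in this class two molecules meet at the saddle point. The Gibbs free energy of activation is the electronic barrier plus the changes in zero-point energy and thermal enthalpy, plus the entropy term, which is minus the temperature times the change in entropy. This step's barrier: 13.0 kcal/mol in electronic energy, 28.7 kcal/mol in free energy; the correction is +15.7 kcal/mol. Two molecules become one unit at the saddle point, so free motion turns into vibration: the entropy term alone comes to +14.7 kcal/mol. Over 180 counted steps of the class: a median correction of +15.5 kcal/mol, +14.8 kcal/mol to +16.3 kcal/mol for four in five; this step's correction lies inside that range. On a further step of the class add 15.5 kcal/mol to the electronic barrier and keep a margin of 0.8 kcal/mol: that held in at least four of five counted steps. Checked on this step itself: 28.5 kcal/mol from the rule, 28.7 kcal/mol from the calculation, a distance of 0.2 kcal/mol, inside the margin.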